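Notes for later. The bonds to make and break, read off `C/[CH:6]=[CH:3]/[CH:8]=[CH2:7].Clc1cccc(C[CH:9]=[O:5])c1>>C[C@@H:6]1[CH:3]=[CH:8][CH2:7][C@H:9](Cc2cccc(Cl)c2)[O:5]1`: C7-C9 and C6-O5 are the two new bonds. C9-O5 drops to a single bond. C3-C6 and C7-C8 each drop to a single bond, and C8-C3 rises to a double bond. C6 keeps its methyl group, and C9 keeps the methylene link to the chlorinated benzene ring. The drawn product is a six-membered ring of O5, C6, C3, C8, C7 and C9. As drawn, from left to right, this step is a hetero-Diels-Alder reaction of a diene with a heterodienophile.

At the saddle point the reacting atoms form a ring of six atoms, and the shape is endo. That saddle point and the minima on both sides were optimised at B3LYP-D3(BJ)/def2-SVP; every other level here is a single point on those geometries. Three things to pin down. How high is the barrier at each level? How far apart do the levels put it? What does the reaction energy come to across the same levels? Unless something else is named, an energy here is an electronic energy at B3LYP-D3(BJ)/def2-SVP in the gas phase and a barrier is counted from the separated molecules.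

Shifts come before the barriers themselves, each taken against the geometry's level. That level carries a dispersion term. Taking this term on its own, at B3LYP-D3(BJ)/def2-SVP, in electronic energy, the D3(BJ) dispersion term lowers the barrier, counted from the separated molecules, by 13.1 kcal/mol. Changing functional and basis set at once, set against B3LYP-D3(BJ)/def2-SVP, M06-2X/6-311+G(d,p)//B3LYP-D3(BJ)/def2-SVP raises the barrier, counted from the separated molecules, by 5.9 kcal/mol; both barriers are in electronic energy in the gas phase. Back on the basis set of the geometry, with another functional, set against B3LYP-D3(BJ)/def2-SVP, PBE0-D3(BJ)/def2-SVP//B3LYP-D3(BJ)/def2-SVP lowers the barrier, counted from the separated molecules, by 1.6 kcal/mol; both barriers are in electronic energy in the gas phase. A further functional on that basis set brings the next shift: set against B3LYP-D3(BJ)/def2-SVP, ωB97X-D/def2-SVP//B3LYP-D3(BJ)/def2-SVP raises the barrier, counted from the separated molecules, by 3.4 kcal/mol; both barriers are in electronic energy in the gas phase. Keeping that functional and changing the basis set, set against B3LYP-D3(BJ)/def2-SVP, ωB97X-D/def2-TZVP//B3LYP-D3(BJ)/def2-SVP raises the barrier, counted from the separated molecules, by 8.6 kcal/mol; both barriers are in electronic energy in the gas phase.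

Now the barriers, in the order of the shifts, with the geometry's level at the head. Level after level on the same structures (the saddle point and the minima on both sides, from B3LYP-D3(BJ)/def2-SVP), the barrier in electronic energy above the separated molecules in the gas phase reads 12.5 kcal/mol at B3LYP-D3(BJ)/def2-SVP, 25.6 kcal/mol at B3LYP/def2-SVP, 18.4 kcal/mol at M06-2X/6-311+G(d,p), 10.9 kcal/mol at PBE0-D3(BJ)/def2-SVP, 15.9 kcal/mol at ωB97X-D/def2-SVP and 21.1 kcal/mol at ωB97X-D/def2-TZVP.

Now the reaction energies, in the same order of levels. The step comes out with a reaction energy of -29.0 kcal/mol at B3LYP-D3(BJ)/def2-SVP in the gas phase, in electronic energy, between the separate, relaxed molecules of the two sides. Next stands a reaction energy of -21.8 kcal/mol at B3LYP/def2-SVP//B3LYP-D3(BJ)/def2-SVP in the gas phase, in electronic energy, between the separate, relaxed molecules of the two sides, and then a reaction energy of -30.8 kcal/mol at M06-2X/6-311+G(d,p)//B3LYP-D3(BJ)/def2-SVP in the gas phase, in electronic energy, between the separate, relaxed molecules of the two sides. Then come a reaction energy of -37.3 kcal/mol at PBE0-D3(BJ)/def2-SVP//B3LYP-D3(BJ)/def2-SVP in the gas phase, in electronic energy, between the separate, relaxed molecules of the two sides and a reaction energy of -34.7 kcal/mol at ωB97X-D/def2-SVP//B3LYP-D3(BJ)/def2-SVP in the gas phase, in electronic energy, between the separate, relaxed molecules of the two sides. The series ends at a reaction energy of -28.0 kcal/mol at ωB97X-D/def2-TZVP//B3LYP-D3(BJ)/def2-SVP in the gas phase, in electronic energy, between the separate, relaxed molecules of the two sides.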